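At the reactant end of the path, before any bond has started to change, the molecule is the cyclic ketone `Fc1cc(F)cc([C:6]2=[CH:7][CH2:2][C:9](=[O:5])[CH2:4]2)c1`. The products drawn at the other end are carbon monoxide, `[O+:5]#[C-:9]`, and the diene `Fc1cc(F)cc([C:6]([CH:7]=[CH2:2])=[CH2:4])c1`. The step drawn here, read from left to right, is a cheletropic loss of carbon monoxide from a cyclic ketone to a diene.

Start with the ketone as drawn. Its five-membered ring runs through C6, C7, C2, C9 and C4 and back to C6. C9 is the carbonyl carbon, double-bonded to O5 and joined in the ring to the two methylene carbons C2 and C4. The ring double bond lies between C6 and C7, and it is placed symmetrically relative to the carbonyl group: C2 stands next to C7, and C4 stands next to C6.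

The substitution at the reacting atoms, however, is uneven. C6 bears a difluorophenyl group, whose two fluorines are each meta to the aromatic carbon bonded to C6. C7 bears one hydrogen, while C2 and C4 bear two hydrogens each. Apart from its ring neighbours and O5, C9 bears nothing. The aromatic group therefore sits directly on a carbon of the ring double bond, and it is one atom removed from C4.

Now follow the bonds from left to right. Two bonds break, C2-C9 and C4-C9, and these are the two bonds that tie the carbonyl unit of C9 and O5 to the rest of the ring. No bond is marked as forming between atoms that were unbonded in the ketone. The remaining changes are changes of order. C2-C7 rises to a double bond, C6-C4 rises to a double bond, and C7-C6 drops to a single bond. The link between C9 and O5, drawn double in the ketone, is drawn triple in carbon monoxide.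

The four carbons that stay behind form the open chain C4, C6, C7, C2 of the diene. C4 and C2 are its two methylene ends. The difluorophenyl group remains on the inner carbon C6, and the hydrogen remains on the inner carbon C7.

A bond's progress is the share made of its change in Wiberg bond order from end to end of the path; the energies, electronic, in the gas phase, at B3LYP-D3(BJ)/def2-SVP, count from the minimum at the reactant end of the path. This step's barrier is 54.4 kcal/mol and its reaction energy +30.4 kcal/mol. At the saddle point C2-C9 measures 2.18 Å (bond order 0.37) and C4-C9 measures 2.08 Å (bond order 0.43). At the saddle point the two breaking bonds have come 58% of their way on the mean; its class, 333 steps computed alike, has a median of 58%, with eight of ten from 56% to 60%: this step lies inside that span. Up to a reaction energy of +28.4 kcal/mol, their median, these steps make up the less uphill half, with saddle points at a median of 57%; the other half at 58%: within a point of each other: in this class the two halves do not part; this step is of the more uphill half. The 87 classes computed alike, cut in three by their median reaction energies: in the most downhill third (-107.9 kcal/mol to -31.5 kcal/mol) the classes' saddle points lie at a median of 27%, in the middle third at 39%, in the third at the uphill end (-9.5 kcal/mol to +39.7 kcal/mol) at 51%; this step's class, at +28.4 kcal/mol, is of the last third; for related steps textbooks know this direction, the more downhill the earlier the saddle point, as the Hammond postulate. Eight of ten or more of the steps of this step's class keep within 2 points of its median; allow for as much on a next step of the class. For steps of this kind the more reliable ωB97M-V/def2-TZVP puts the reaction energy about 4 kcal/mol lower than B3LYP-D3(BJ)/def2-SVP does, which would make it about +26 kcal/mol for this step. At ωB97M-V/def2-TZVP the median reaction energy for this step's class would be about +24 kcal/mol in place of +28.4 kcal/mol.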